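Begin with me at the reactant end of the path, with the anion on the left of the step as drawn: `COC(=O)[C:2]1([C:4](=[O:6])[N-:9][O:5][C:8](C)=O)CC1>>COC(=O)[C:2]1([N:9]=[C:4]=[O:6])CC1.C[C:8](=O)[O-:5]`. The step drawn here, read from left to right, is a Lossen rearrangement of an O-acyl hydroxamate anion to an isocyanate and a carboxylate ion.

Now read that anion atom by atom. You have a three-membered carbon ring. One ring carbon, C2, carries two groups: the methyl ester group and the carbonyl carbon C4. C4 holds O6 and is joined to N9, the nitrogen with the negative charge. N9 in turn is bonded to O5, and O5 to C8, the carbonyl carbon of an acetyl group.

Now compare the two sides. On the right you find C2 bonded to N9, so C2-N9 forms. C2-C4 breaks, and N9-O5 breaks as well, and O5 leaves with C8 in the carboxylate ion. C4-N9 rises to a double bond, and the isocyanate group now stands on C2. One bond forms and two break. You have three bonds to follow along the path: C2-N9, C2-C4 and N9-O5.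

You need two conventions for this walk. Here the level is B3LYP-D3(BJ)/ma-def2-SVP (with p functions on hydrogen) in a conductor-like polarizable continuum model of water, energies are told in electronic energy and a barrier is measured from the minimum at the reactant end of the path, save where something else is named; the geometries were optimised in that medium too. Bond orders are Wiberg bond orders in the IAO basis and charges are IAO charges.

Take C2-N9, C2-C4 and N9-O5 now, with one length and one bond order for each. 1% of the way along the stretch of the path in which the bonds change, the electronic energy at B3LYP-D3(BJ)/ma-def2-SVP (with p functions on hydrogen) in a conductor-like polarizable continuum model of water lies 9.1 kcal/mol above the minimum at the reactant end of the path; C2-N9 measures 2.33 Å (bond order 0.03), C2-C4 measures 1.56 Å (0.89), N9-O5 measures 1.62 Å (0.81).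

Where on the path does N9-O5 reach the middle of its change? N9-O5 reaches half of its change at 31% of the stretch of the path in which the bonds change.

Do the bonds change together or one after the other? Along the path N9-O5 changes before C2-N9, and along the path N9-O5 changes before C2-C4. Along the path C2-C4 and C2-N9 change together. Along the path the bonds change in one stage.

Where does the transition state lie? The transition state comes at 43% of the stretch of the path in which the bonds change. Early or late is judged here by the bond orders: on average the three forming and breaking bonds have come 48% of their way at the transition state (early under 40%, late over 60%), which makes it central; the place on the way, in per cent of the stretch, is a second measure.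

At that saddle point, set N9-O5 against each of the two bonds at C2. At the transition state, N9-O5 is further along than C2-N9, and at the transition state, N9-O5 is further along than C2-C4.

How high is the saddle point? The computed answer is a barrier of 28.6 kcal/mol at B3LYP-D3(BJ)/ma-def2-SVP (with p functions on hydrogen) in a conductor-like polarizable continuum model of water, in electronic energy, above the minimum at the reactant end of the path. Right beside it stands a barrier of 31.7 kcal/mol at ωB97M-V/def2-TZVP//B3LYP-D3(BJ)/ma-def2-SVP (with p functions on hydrogen) in a conductor-like polarizable continuum model of water, in electronic energy, above the minimum at the reactant end of the path.

Walk on to C2, with N9 and C4 on either side of your attention, and keep O5 in view. 50% of the way along the stretch of the path in which the bonds change, the electronic energy at B3LYP-D3(BJ)/ma-def2-SVP (with p functions on hydrogen) in a conductor-like polarizable continuum model of water lies 27.4 kcal/mol above the minimum at the reactant end of the path; C2-N9 measures 1.88 Å (bond order 0.45), C2-C4 measures 1.72 Å (0.50), N9-O5 measures 2.24 Å (0.15).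

The point at 50% of that stretch is not the path's end: its energy stands 60.8 kcal/mol above the minimum at the product end of the path. The calculation gives a -33.4 kcal/mol reaction energy at B3LYP-D3(BJ)/ma-def2-SVP (with p functions on hydrogen) in a conductor-like polarizable continuum model of water, in electronic energy, between the minima at the two ends of the path.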